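Which bonds have to be made and which broken to turn the left side of `C/[N:3]=[N+:7](\C)[N-:9]C(=O)C(F)(F)F.C1C[CH:5]=[CH:8]O1>>C[N:3]1[N:7](C)[N:9](C(=O)C(F)(F)F)[C@H:5]2CCO[C@@H:8]12` into its right side?

As drawn, from left to right, this step is a 1,3-dipolar cycloaddition of an azimine to an alkene.

Two bonds form, N3-C8 and N9-C5. As drawn, no bond breaks outright. N3-N7 drops to a single bond, and C8-C5 drops to a single bond.

What are the two molecules on the left? The azimine is an open chain of three nitrogens, N3, N7 and N9, with a formal positive charge on N7 and a formal negative charge on N9. The other molecule is a dihydrofuran, a ring of five atoms with one oxygen, and C8-C5 is its double bond.

What sits at the atoms that receive the new bonds? N3 carries a methyl group and N9 carries a trifluoroacetyl group. C8 carries the ring oxygen and C5 carries a ring methylene group. N3-C8 joins the methyl end of the azimine to the carbon with the oxygen, and N9-C5 joins the trifluoroacetyl end to the carbon with the methylene group.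

What stands on the right? One neutral molecule, with no formal charges, in which two five-membered rings share a carbon-carbon bond. One ring is the saturated form of the dihydrofuran ring. The other is new and holds three nitrogens and two carbons. C5 and C8 are stereocentres as drawn.

Geometries, harmonic frequencies and energies are all computed at B3LYP-D3(BJ)/def2-SVP in the gas phase; in this class two molecules become one; for both reaction energies the reactant side's energy is taken off the product side's: a difference between the separate, relaxed molecules of the two sides; each species counts as an ideal gas at 1 atm, 298.15 K. A correction of +20.1 kcal/mol leads from this step's reaction energy of -46.9 kcal/mol in electronic energy to -26.8 kcal/mol in free energy. By itself the entropy term is +16.8 kcal/mol: of two molecules' translation and rotation only one molecule's is left in the product; zero-point energy and thermal enthalpy make up the other +3.3 kcal/mol of the correction. Over all 22,021 computed steps in which two molecules become one, whatever their class, none larger than 28 non-hydrogen atoms, the middle one of the corrections is +18.1 kcal/mol; four in five stay between +16.1 kcal/mol and +19.7 kcal/mol; so a step of no known class is estimated by its electronic reaction energy plus 18.1 kcal/mol, with 2.0 kcal/mol as the margin. That margin comes from the classes counted, most of them cycloadditions, and does not hold for every class: many steps that join two molecules add only about 15 kcal/mol. Narrowed to this class (232 counted steps) the median correction is +19.0 kcal/mol and four in five fall between +17.4 kcal/mol and +19.8 kcal/mol; this step lies over that range. To estimate the reaction energy in free energy of a further step of this class, add 19.0 kcal/mol to its electronic reaction energy and allow 1.6 kcal/mol, as far as that range reaches from the median; such a margin covers the correction alone and says nothing of how accurate either reaction energy is. Here the rule by the count of molecules yields -28.8 kcal/mol and the calculation -26.8 kcal/mol: a gap of 2.0 kcal/mol, inside that rule's margin of 2.0 kcal/mol. With the class's median instead, -46.9 kcal/mol plus 19.0 kcal/mol makes -27.9 kcal/mol, 1.1 kcal/mol away from the computed -26.8 kcal/mol, inside the class's margin of 1.6 kcal/mol; of the two the class's rule lands nearer; a step beyond the end of the class's range that lies nearer the median can still lie inside the class's margin, which is that range's longer side.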